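Notes to self. Bonds to make and break in `CO[C@:6]([O-:4])([C:3](C)=[O:2])[CH:7]1CCCC1>>CO[C:6](=[O:4])[C@:3](C)([O-:2])[CH:7]1CCCC1`: C7-C3 forms and C6-C7 breaks. C7 is the ring carbon of the cyclopentyl group, so the five-membered ring travels as one unit from C6 to the neighbouring carbon C3. On the left, C6 carries the methoxy group and the negative oxygen O4, while C3 carries the methyl group and the carbonyl oxygen O2. On the right, C6 is the ester carbon, and C3 carries the methyl group, the ring and the negative oxygen O2. O4-C6 rises to a double bond and C3-O2 drops to a single bond, so the formal charge passes from O4 to O2.

As drawn, from left to right, this step is a 1,2-shift of a carbon group in the alkoxide adduct of an aliphatic 1,2-diketone, the migration step of the benzilic ester rearrangement.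

What I want pinned down is what "the barrier" means for this one saddle point. How high is it? Which kind of energy is being quoted when somebody names a number? How far apart do the kinds lie, and how far apart do the levels lie on one set of geometries? And where does the step end up?

Convention for everything below: the level is ωB97M-V/def2-TZVP//B3LYP-D3(BJ)/ma-def2-SVP (with p functions on hydrogen) in a conductor-like polarizable continuum model of water and the energies are given in electronic energy, unless something else is named; a barrier is counted from the reactant at its lowest located minimum; the geometries were optimised in that medium too. The bare number for the migration of C7 is a barrier of 24.0 kcal/mol in electronic energy above the reactant at its lowest located minimum at ωB97M-V/def2-TZVP//B3LYP-D3(BJ)/ma-def2-SVP (with p functions on hydrogen) in a conductor-like polarizable continuum model of water.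

Now the ladder of energy kinds, one rung at a time. The zero-point rung carries a barrier of 23.1 kcal/mol in electronic energy with zero-point energy above the reactant at its lowest located minimum at ωB97M-V/def2-TZVP//B3LYP-D3(BJ)/ma-def2-SVP (with p functions on hydrogen) in a conductor-like polarizable continuum model of water. Going from electronic energy to electronic energy with zero-point energy at B3LYP-D3(BJ)/ma-def2-SVP (with p functions on hydrogen) in a conductor-like polarizable continuum model of water moves the barrier, counted from the reactant at its lowest located minimum, by 0.9 kcal/mol, which counts as about the same.

The next rung is the heat taken up at constant pressure in passing from the reactant to the saddle point, with the vibrational and thermal contributions included. This rung carries a barrier of 22.6 kcal/mol in enthalpy above the reactant at its lowest located minimum at ωB97M-V/def2-TZVP//B3LYP-D3(BJ)/ma-def2-SVP (with p functions on hydrogen) in a conductor-like polarizable continuum model of water. Going from electronic energy to enthalpy at B3LYP-D3(BJ)/ma-def2-SVP (with p functions on hydrogen) in a conductor-like polarizable continuum model of water lowers the barrier, counted from the reactant at its lowest located minimum, by 1.4 kcal/mol.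

Free energy is the next rung, and the harmonic treatment carries a barrier of 24.3 kcal/mol in free energy (harmonic, 1 atm) above the reactant at its lowest located minimum at ωB97M-V/def2-TZVP//B3LYP-D3(BJ)/ma-def2-SVP (with p functions on hydrogen) in a conductor-like polarizable continuum model of water. Going from electronic energy to free energy (harmonic, 1 atm) at B3LYP-D3(BJ)/ma-def2-SVP (with p functions on hydrogen) in a conductor-like polarizable continuum model of water moves the barrier, counted from the reactant at its lowest located minimum, by 0.3 kcal/mol, which counts as about the same. Switching the low modes to the treatment after Grimme brings a barrier of 23.7 kcal/mol in free energy (low modes after Grimme, 1 atm) above the reactant at its lowest located minimum at ωB97M-V/def2-TZVP//B3LYP-D3(BJ)/ma-def2-SVP (with p functions on hydrogen) in a conductor-like polarizable continuum model of water.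

The standard state is the final switch. The harmonic form comes to a barrier of 24.3 kcal/mol in free energy (harmonic, 1 M) above the reactant at its lowest located minimum at ωB97M-V/def2-TZVP//B3LYP-D3(BJ)/ma-def2-SVP (with p functions on hydrogen) in a conductor-like polarizable continuum model of water. The Grimme form, the one I will quote beside the bare number, comes to a barrier of 23.7 kcal/mol in free energy (low modes after Grimme, 1 M) above the reactant at its lowest located minimum at ωB97M-V/def2-TZVP//B3LYP-D3(BJ)/ma-def2-SVP (with p functions on hydrogen) in a conductor-like polarizable continuum model of water.

Now keep the geometries and swap the level of the energy.

On the geometries optimised at B3LYP-D3(BJ)/ma-def2-SVP (with p functions on hydrogen), the saddle point's and those of the minima on both sides, the barrier in electronic energy above the reactant at its lowest located minimum in a conductor-like polarizable continuum model of water comes to 19.6 kcal/mol at B3LYP-D3(BJ)/ma-def2-SVP (with p functions on hydrogen), 22.6 kcal/mol at M06-2X/def2-TZVP, 22.9 kcal/mol at ωB97X-D/def2-TZVP and 24.0 kcal/mol at ωB97M-V/def2-TZVP.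

Last question: where the step leads. The path closes with a reaction energy of -5.7 kcal/mol in electronic energy between the minima at the two ends of the path at B3LYP-D3(BJ)/ma-def2-SVP (with p functions on hydrogen) in a conductor-like polarizable continuum model of water. The step shows a reaction energy of -5.4 kcal/mol in electronic energy between the minima at the two ends of the path at ωB97M-V/def2-TZVP//B3LYP-D3(BJ)/ma-def2-SVP (with p functions on hydrogen) in a conductor-like polarizable continuum model of water.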